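What could the forecaster see? It saw the drawn structures, the bonds that change, the level and the medium. What could it not see? It had no number of the calculation. I start where it started. The reaction as drawn is `C[O:5][CH:6](C)[CH2:8]O>>C[O:5][CH:8](O)[CH2:6]C`.

I read the reactant. O5 carries a methyl group and sits on C6. C6 also carries a methyl group. C8 carries the hydroxyl group and H8. I read the product. O5 now sits on C8, so C8 carries two oxygens, and the former H8 sits on C6. Four bonds change. C6-H8 forms and C8-O5 forms. C8-H8 breaks and C6-O5 breaks. H8 and O5 trade places across the carbon-carbon bond. Both species are neutral, and no catalyst is drawn.

Now the forecaster's route. The forecaster reasoned that one concerted motion would carry both groups across. It pictured four centres, with H8 and O5 each bridging the two carbons. It reasoned, mistakenly, that a neutral closed-shell molecule would have no ionic or radical route; such a molecule can in fact still split into radicals or ions. The forecaster argued that the step would have to pay for partly breaking two strong bonds at once. It expected only weak compensating bonding at the transition state. It concluded that this cost would set the barrier.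

The forecaster thought the carbon with two oxygens would gain some stabilization in the product. It judged that the step would be roughly thermoneutral to slightly downhill. It concluded that the transition state would be central. The forecaster expected C8-H8 to be stretched at the transition state. It expected C6-H8 to be somewhat longer than C8-H8. It reasoned that hydride bridges in four-center geometries would fix both distances.

I fix those expectations and move on to the calculation. Energy comes next. The level is ωB97M-V/def2-TZVP//B3LYP-D3(BJ)/def2-SVP in the gas phase and the energies are given in electronic energy, unless something else is named; a barrier is counted from the minimum at the reactant end of the path. How high is the climb? The calculation gives a 94.8 kcal/mol barrier in electronic energy above the minimum at the reactant end of the path at ωB97M-V/def2-TZVP//B3LYP-D3(BJ)/def2-SVP in the gas phase. The blind forecast of 78.0 kcal/mol for the barrier in electronic energy above the minimum at the reactant end of the path at ωB97M-V/def2-TZVP//B3LYP-D3(BJ)/def2-SVP in the gas phase came out 16.8 kcal/mol too low. The whole step comes with a reaction energy of -8.1 kcal/mol in electronic energy between the minima at the two ends of the path at ωB97M-V/def2-TZVP//B3LYP-D3(BJ)/def2-SVP in the gas phase.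

Now the hydrogen, one contact at a time. The bond it leaves begins as C8-H8 at 1.11 Å at the reactant end of the path. The optimised structure at the saddle point has C8-H8 at 1.57 Å at the transition state. The forecast of 1.30 Å for C8-H8 came out 0.27 Å too short. The bond it enters stands at the saddle point as C6-H8 at 1.52 Å. The forecast of 1.40 Å for C6-H8 came out 0.12 Å too short. That contact ends as C6-H8 at 1.10 Å at the product end of the path.

The oxygen is my next stop. Its old bond begins as C6-O5 at 1.42 Å at the reactant end of the path. At the saddle point I find C6-O5 at 2.09 Å at the transition state. Its new bond stands there as C8-O5 at 2.21 Å. The path ends with C8-O5 at 1.41 Å at the product end of the path.

Lengths alone leave me short of a measure of progress. For that, the charges are IAO charges and the bond orders are of Wiberg's kind, in the IAO basis, at B3LYP-D3(BJ)/def2-SVP. I start with the charges, atom by atom. For the hydrogen I find H8 with a charge of 0.10 e at the reactant end of the path, next to H8 with a charge of -0.03 e at the transition state. The oxygen shows O5 with a charge of -0.40 e at the reactant end of the path, beside O5 with a charge of -0.64 e at the transition state. One carbon has C8 with a charge of -0.04 e at the reactant end of the path, paired with C8 with a charge of 0.20 e at the transition state. The other has C6 with a charge of 0.11 e at the reactant end of the path, paired with C6 with a charge of 0.00 e at the transition state.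

Bond orders now, starting with the two breaking bonds. The bond order of C8-H8 at the transition state, 0.35, is larger than that of C6-O5, 0.28. The two forming bonds get the same check. The bond order of C8-O5 at the transition state, 0.19, is smaller than that of C6-H8, 0.38.

How far has each bond come? C8-H8 has made 64% of its change in bond order at the transition state, and C6-O5 has made 73% of its change in bond order. On the forming side, C6-H8 has made 40% of its change in bond order, while C8-O5 has made 17% of its change in bond order. I set the oxygen bonds side by side. C6-O5 is further along than C8-O5 at the transition state. Then the carbon bonds of C8. Along the path C8-O5 lags behind C8-H8. Now the whole path. The path runs in one stage. One figure remains for the saddle point as a whole. On average the four forming and breaking bonds stand at 49% of their change in bond order at the transition state. The blind forecast that the transition state would be central holds: this is a central transition state.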